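`O=c1o[cH:9][c:8](C(F)(F)F)[cH:7][cH:5]1.[CH:3]#[CH:1]`

Start with what you can read off the drawing. In the pyrone ring, C8 carries the trifluoromethyl group, C9 stands next to it and is bonded to the ring oxygen, and C5 is bonded to the carbonyl carbon. C7, between C8 and C5, bears a hydrogen. The other partner is acetylene, with a hydrogen on each of C1 and C3. Here is the step: `O=c1o[cH:9][c:8](C(F)(F)F)[cH:7][cH:5]1.[CH:3]#[CH:1]>>O=C1O[C@@H:9]2[C:8](C(F)(F)F)=[CH:7][C@H:5]1[CH:3]=[CH:1]2`. The step drawn here, read from left to right, is a Diels-Alder reaction of a 2-pyrone with an alkyne. Two bonds form, C5-C3 and C9-C1, and nothing breaks.

What should you expect from these structures alone? The forecaster reasoned that any difference between the two new bonds had to come from the pyrone, since the alkyne bore no substituent. It argued that the trifluoromethyl group on C8 pulled electron density out of the C8-C9 double bond and made C9 the more electrophilic end. C9-C1 should therefore change before C5-C3. The path should run in one stage, with a single transition state and no intermediate. The forecaster judged acetylene a poor partner, and it reasoned that the pyrone had to give up some conjugation on the way to the transition state; the trifluoromethyl group and the lactone should lower the barrier somewhat. Bond formation roughly in step should give a central transition state, near the middle of the path.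

Now to the calculation. What follows is electronic energy at B3LYP-D3(BJ)/def2-SVP in the gas phase wherever nothing else is named, with each barrier counted from the complex of the two partners. Bond orders are Wiberg bond orders in the IAO basis.

Where does the transition state lie? The transition state comes at 40% of the stretch of the path in which the bonds change. Keep your eye on C5-C3 and C9-C1: 40% into the stretch of the path in which the bonds change, the electronic energy at B3LYP-D3(BJ)/def2-SVP in the gas phase stands at 23.8 kcal/mol above the complex of the two partners; C5-C3 is 2.31 Å long (bond order 0.30), C9-C1 is 2.16 Å long (0.36). The blind forecast that the transition state would be central does not hold: the two forming bonds have made 33% of their change in bond order at the transition state, on average: by that measure (under 40% early, over 60% late) it is early; where it lies on the way, in per cent of the stretch, is another measure.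

How high is the climb? The calculation arrives at a barrier of 26.4 kcal/mol in electronic energy above the complex of the two partners at ωB97M-V/def2-TZVP//B3LYP-D3(BJ)/def2-SVP in the gas phase. Beside it stands a barrier of 23.8 kcal/mol in electronic energy above the complex of the two partners at B3LYP-D3(BJ)/def2-SVP in the gas phase. The blind forecast of 21.0 kcal/mol for the barrier in electronic energy above the complex of the two partners at B3LYP-D3(BJ)/def2-SVP in the gas phase lies 2.8 kcal/mol under the calculated value.

Do C5-C3 and C9-C1 change together or one after the other? C9-C1 reaches half of its change at 48% of the stretch of the path in which the bonds change. C5-C3 reaches half of its change at 54% of that stretch. The blind forecast that C9-C1 would change before C5-C3 along the path has the numbers leaning its way: they put C9-C1 ahead, though not by enough on every measure for a firm call.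

How many stages does the path have? The forecast that the path would run in one stage holds: the path runs in one stage.

Now move on along the path and read the same two bonds, C5-C3 and C9-C1: 77% into the stretch of the path in which the bonds change, the electronic energy at B3LYP-D3(BJ)/def2-SVP in the gas phase stands at 2.2 kcal/mol below the complex of the two partners; C5-C3 is 1.95 Å long (bond order 0.76), C9-C1 is 1.74 Å long (0.85). At 77% of that stretch the path is not yet at its end: the energy there lies 32.0 kcal/mol above the minimum at the product end of the path. The whole step carries a reaction energy in electronic energy between the minima at the two ends of the path at B3LYP-D3(BJ)/def2-SVP in the gas phase that comes to -34.2 kcal/mol.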